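`[C-:4]#[O+:3].[H]/N=C(\C)[C:1](=C)[NH2:2]`

In the organic reactant, C1 has three neighbours as drawn: the amino nitrogen N2, a methylene end held by a double bond, and an imine carbon that bears a methyl group. The nitrogen of that imine carries one hydrogen. N2 carries two hydrogens, and among the heavy atoms it is bonded to C1 alone. Neither C1 nor N2 bears a formal charge. The other reactant is carbon monoxide, where C4 bears the formal negative charge and O3 the formal positive one, and the two are joined by a triple bond.

The reaction as drawn is `[C-:4]#[O+:3].[H]/N=C(\C)[C:1](=C)[NH2:2]>>[H]/N=C(\C)[C:1](=C)[C:4](=[O:3])[NH2:2]`.

Reading across the arrow, C1 and N2 are no longer neighbours, and C4 stands between them. The bond C1-N2 breaks, and two new bonds form, C4-C1 and C4-N2. C4 and O3 are drawn with a triple bond on the left and a double bond on the right. The product thus holds C4 as an amide carbon, with O3 on it by a double bond, N2 as its amino group and C1 as its third neighbour. The methylene end and the imine carbon stay on C1 as drawn. The atoms to watch along the path are C1, N2 and C4.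

Unless something else is named, an energy here is an electronic energy at B3LYP-D3(BJ)/def2-SVP in the gas phase, and a barrier is counted from the complex of the two partners. Bond orders are Wiberg bond orders in the IAO basis.

Look at C4, with its distances to C1 and N2, and at the bond C1-N2. 3% into the stretch of the path in which the bonds change, the electronic energy at B3LYP-D3(BJ)/def2-SVP in the gas phase stands at 13.7 kcal/mol above the complex of the two partners; C4-C1 is 2.47 Å long (bond order 0.03), C4-N2 is 2.23 Å long (0.15), C1-N2 is 1.41 Å long (1.08).

Where does the transition state lie? The transition state comes at 59% of the stretch of the path in which the bonds change.

How high does it stand? The climb comes out as a 79.7 kcal/mol barrier in electronic energy above the complex of the two partners at B3LYP-D3(BJ)/def2-SVP in the gas phase. Beside it stands an 87.2 kcal/mol barrier in electronic energy above the complex of the two partners at ωB97M-V/def2-TZVP//B3LYP-D3(BJ)/def2-SVP in the gas phase.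

How far have the forming and breaking bonds come at that point? The three forming and breaking bonds have made 57% of their change in bond order at the transition state, on average: by that measure (under 40% early, over 60% late) it is central; where it lies on the way, in per cent of the stretch, is another measure.

For the two bonds on C1 that the sequence of events touches, at the transition state, C4-C1 is further along than C1-N2. Along the path the bonds change in one stage.

Beyond the transition state, the same three bonds C4-C1, C4-N2 and C1-N2 are the ones to look at. 96% into the stretch of the path in which the bonds change, the electronic energy at B3LYP-D3(BJ)/def2-SVP in the gas phase stands at 22.6 kcal/mol above the complex of the two partners; C4-C1 is 1.56 Å long (bond order 0.91), C4-N2 is 1.40 Å long (1.14), C1-N2 is 2.06 Å long (0.07).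

At 96% of that stretch the path is not yet at its end: the energy there lies 46.3 kcal/mol above the minimum at the product end of the path. The calculation gives a reaction energy of -23.7 kcal/mol in electronic energy between the minima at the two ends of the path at B3LYP-D3(BJ)/def2-SVP in the gas phase.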